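`CCOC(=O)[C@H:4]([CH:3]=[CH2:7])[O:1][C:8](C(F)(F)F)=[NH:6]`

Six atoms make up the ring in which the bonds change: O1, C8, N6, C7, C3 and C4. The reaction as drawn is `CCOC(=O)[C@H:4]([CH:3]=[CH2:7])[O:1][C:8](C(F)(F)F)=[NH:6]>>CCOC(=O)/[CH:4]=[CH:3]/[CH2:7][NH:6][C:8](C(F)(F)F)=[O:1]`. As drawn, from left to right, this step is a [3,3]-sigmatropic rearrangement of an allylic imidate to an amide (the Overman type). O1 links C8 to C4, and C4 bears the ester group. C8 bears the trifluoromethyl group and is double-bonded to N6, which carries one hydrogen. C7 is the methylene end of the double bond to C3. The new bond N6-C7 forms and O1-C4 breaks. In the same step C8-O1 rises to a double bond, N6-C8 drops to a single bond, C4-C3 rises to a double bond and C3-C7 drops to a single bond. At the transition state the reacting atoms form this ring in the chair shape.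

How high does this saddle point lie? What becomes of that number when the kind of energy changes, and from which minimum is it counted? As a convention, energies are given in electronic energy at ωB97M-V/def2-TZVP//B3LYP-D3(BJ)/def2-SVP in the gas phase and a barrier is counted from the reactant at its lowest located minimum, unless something else is named. The reactant faces a barrier of 37.3 kcal/mol in electronic energy above the reactant at its lowest located minimum at ωB97M-V/def2-TZVP//B3LYP-D3(BJ)/def2-SVP in the gas phase. With zero-point energy included, the step shows a barrier of 36.2 kcal/mol in electronic energy with zero-point energy above the reactant at its lowest located minimum at ωB97M-V/def2-TZVP//B3LYP-D3(BJ)/def2-SVP in the gas phase.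

The enthalpy of activation is the difference in enthalpy between the transition state and the starting structure. For this saddle point the calculation yields a barrier of 35.8 kcal/mol in enthalpy above the reactant at its lowest located minimum at ωB97M-V/def2-TZVP//B3LYP-D3(BJ)/def2-SVP in the gas phase. The barrier, counted from the reactant at its lowest located minimum, falls by 1.5 kcal/mol when enthalpy takes the place of electronic energy at B3LYP-D3(BJ)/def2-SVP in the gas phase.

Free energy comes next, and the harmonic treatment brings a barrier of 37.2 kcal/mol in free energy (harmonic, 1 atm) above the reactant at its lowest located minimum at ωB97M-V/def2-TZVP//B3LYP-D3(BJ)/def2-SVP in the gas phase. The barrier, counted from the reactant at its lowest located minimum, moves by 0.1 kcal/mol when free energy (harmonic, 1 atm) takes the place of electronic energy at B3LYP-D3(BJ)/def2-SVP in the gas phase: the two values count as about the same. The treatment of the low modes is the next variable, and it brings a barrier of 36.9 kcal/mol in free energy (low modes after Grimme, 1 atm) above the reactant at its lowest located minimum at ωB97M-V/def2-TZVP//B3LYP-D3(BJ)/def2-SVP in the gas phase. A change of standard state completes the series. The harmonic treatment then has a barrier of 37.2 kcal/mol in free energy (harmonic, 1 M) above the reactant at its lowest located minimum at ωB97M-V/def2-TZVP//B3LYP-D3(BJ)/def2-SVP in the gas phase. The treatment of the low modes then has a barrier of 36.9 kcal/mol in free energy (low modes after Grimme, 1 M) above the reactant at its lowest located minimum at ωB97M-V/def2-TZVP//B3LYP-D3(BJ)/def2-SVP in the gas phase.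

The minimum at the reactant end of the path is a starting point of its own. The same saddle point also has a barrier of 26.5 kcal/mol in electronic energy above the minimum at the reactant end of the path at ωB97M-V/def2-TZVP//B3LYP-D3(BJ)/def2-SVP in the gas phase.

The path ends with a -34.1 kcal/mol reaction energy in electronic energy between the minima at the two ends of the path at B3LYP-D3(BJ)/def2-SVP in the gas phase. The step has a -30.7 kcal/mol reaction energy in electronic energy between the minima at the two ends of the path at ωB97M-V/def2-TZVP//B3LYP-D3(BJ)/def2-SVP in the gas phase.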